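The question is how high the barrier of `C/[C:5](=[CH:7]/[C:6](C(F)F)=[O:3])[O:1][Si:2](C)(C)C>>C[C:5](/[CH:7]=[C:6](/C(F)F)[O:3][Si:2](C)(C)C)=[O:1]` stands and what its transition state looks like.

The forecaster pictured a pentacoordinate silicon bridging both oxygens at the transition state. The structures show what has to move. In `C/[C:5](=[CH:7]/[C:6](=[O:3])C(F)F)[O:1][Si:2](C)(C)C` the silicon stands on O1, and O1 is bonded to C5, which also carries a methyl group. C5 is double-bonded to C7, and C7 is joined to C6. C6 carries the difluoromethyl group and the carbonyl oxygen O3. In `C[C:5](=[O:1])/[CH:7]=[C:6](\[O:3][Si:2](C)(C)C)C(F)F` the silicon stands on O3, and O1 is the carbonyl oxygen on C5. The silicon carries three methyl groups in both structures, and neither structure contains a ring as drawn. So O1-Si2 breaks and O3-Si2 forms. Along the chain C5-O1 rises to a double bond and C6-C7 rises to a double bond, while O3-C6 drops to a single bond and C7-C5 drops to a single bond. The methyl group on C5 and the difluoromethyl group on C6 stay where they are.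

The step drawn here, read from left to right, is a 1,5-shift of a silyl group between the two oxygens of a silyl enol ether of a 1,3-dicarbonyl compound.

The forecaster reasoned that the planar conjugated chain would hold the two oxygens close. It expected silicon to expand its coordination readily. The forecaster assumed that silicon would stay bonded to both oxygens at the saddle point. It reasoned that both partial bonds would be stretched beyond a normal silicon-oxygen single bond. It expected O3-Si2 to be shorter than O1-Si2 at the transition state. The forecaster judged that the transition state would be central. The forecaster argued that the entropic cost would be small because the molecule would already be planar and conjugated. From that preorganised array it inferred its figure for the barrier.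

Now to the calculation, taking the saddle point before the energies. The optimised saddle point has a single imaginary frequency of 116i cm-1. O3-Si2 makes up 47% of the stretching of the two forming and breaking bonds in the imaginary mode, and O1-Si2 makes up 53% of the stretching of the two forming and breaking bonds in the imaginary mode.

The next question is how long the two silicon bonds are. The path starts from a minimum with O1-Si2 measuring 1.73 Å at the reactant end of the path. The saddle point then has O1-Si2 measuring 1.97 Å at the transition state. The forecast of 1.95 Å for O1-Si2 is 0.02 Å shorter than the calculated value and counts as a hit. On the other side of silicon the optimised structure has O3-Si2 measuring 1.95 Å. The forecast of 1.90 Å for O3-Si2 is 0.05 Å shorter than the calculated value and counts as a hit. Set side by side, O3-Si2 at the transition state, 1.95 Å, and O1-Si2, 1.97 Å, are about the same. The path closes with O3-Si2 measuring 1.73 Å at the product end of the path.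

How is the charge spread around the silicon? The charges are IAO charges and the bond orders are of Wiberg's kind, in the IAO basis, at B3LYP-D3(BJ)/def2-SVP. Around the migrating group the calculation has 1.29 e on Si2 at the reactant end of the path and 1.25 e on Si2 at the transition state. The oxygen that starts with the silicon has -0.53 e on O1 at the reactant end of the path and -0.46 e on O1 at the transition state. The oxygen at the other end has -0.44 e on O3 at the reactant end of the path and -0.46 e on O3 at the transition state.

How far have the bonds come at the saddle point? The two bonds to silicon have a bond order of 0.43 for O3-Si2 and a bond order of 0.43 for O1-Si2. The bonds from carbon to the two oxygens have a bond order of 1.44 for C5-O1 and a bond order of 1.40 for O3-C6. Along the carbon chain the calculation has a bond order of 1.40 for C6-C7 and a bond order of 1.30 for C7-C5. O3-Si2 stands at 62% of its change in bond order, and O1-Si2 stands at 39% of its change in bond order. On average the two forming and breaking bonds stand at 50% of their change in bond order. On the position of the saddle point along the path, the blind forecast that the transition state would be central holds: the transition state is central.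

What remains is the energy of the step. Energies are given in free energy (low modes after Grimme, 1 atm) at ωB97M-V/def2-TZVP//B3LYP-D3(BJ)/def2-SVP in the gas phase, unless something else is named, and a barrier is counted from the minimum at the reactant end of the path. The two ends of the step are separated by a -1.2 kcal/mol reaction energy in free energy (low modes after Grimme, 1 atm) between the minima at the two ends of the path at ωB97M-V/def2-TZVP//B3LYP-D3(BJ)/def2-SVP in the gas phase. The climb to the saddle point comes out as a 12.7 kcal/mol barrier in free energy (low modes after Grimme, 1 atm) above the minimum at the reactant end of the path at ωB97M-V/def2-TZVP//B3LYP-D3(BJ)/def2-SVP in the gas phase. The blind forecast of 20.0 kcal/mol for the barrier in free energy (low modes after Grimme, 1 atm) above the minimum at the reactant end of the path at ωB97M-V/def2-TZVP//B3LYP-D3(BJ)/def2-SVP in the gas phase lies 7.3 kcal/mol over the calculated value.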